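The reaction as drawn, `C/[N:2]=[N+:6](\C)[N-:7]C.C/[CH:8]=[CH:9]\C>>C[N:2]1[N:6](C)[N:7](C)[C@@H:9](C)[C@H:8]1C`, asks for two new bonds, N2-C8 and N7-C9. N2 and N7 are the two ends of a chain of three nitrogens with N6 in its middle, and C8 and C9 are the two alkene carbons, each bearing a methyl group. N2-N6 drops to a single bond, and C8-C9 drops to a single bond. N6 carries a formal positive charge and N7 a formal negative one; in the product every ring atom is neutral, and each of the three nitrogens bears a methyl group.

As drawn, from left to right, this step is a 1,3-dipolar cycloaddition of an azimine to an alkene.

The saddle point of this step has its five reacting atoms in a ring, and its shape is exo. How high is its barrier? Which kind of energy does a number for it belong to, and from which starting point is that number counted? One saddle point answers to several numbers, all of them correct.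

Unless something else is named, an energy here is an electronic energy at ωB97M-V/def2-TZVP on geometries from B3LYP-D3(BJ)/def2-SVP in the gas phase, and a barrier is counted from the separated molecules. Under that convention the saddle point carries a barrier of 24.8 kcal/mol in electronic energy above the separated molecules at ωB97M-V/def2-TZVP//B3LYP-D3(BJ)/def2-SVP in the gas phase.

What becomes of that figure once the nuclei vibrate? The next kind of energy gives a barrier of 25.7 kcal/mol in electronic energy with zero-point energy above the separated molecules at ωB97M-V/def2-TZVP//B3LYP-D3(BJ)/def2-SVP in the gas phase. Beside it stands a barrier of 25.1 kcal/mol in enthalpy above the separated molecules at ωB97M-V/def2-TZVP//B3LYP-D3(BJ)/def2-SVP in the gas phase.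

What does the free energy say? The calculation places the saddle point at a barrier of 38.2 kcal/mol in free energy (harmonic, 1 atm) above the separated molecules at ωB97M-V/def2-TZVP//B3LYP-D3(BJ)/def2-SVP in the gas phase. Another treatment of the low modes gives a barrier of 38.5 kcal/mol in free energy (low modes after Grimme, 1 atm) above the separated molecules at ωB97M-V/def2-TZVP//B3LYP-D3(BJ)/def2-SVP in the gas phase.

One choice remains within the free energy. A standard state is the fixed reference, a pressure for a gas and a concentration for a dissolved species, at which each molecule's free energy is quoted. With the concentration as reference, the harmonic treatment gives a barrier of 36.4 kcal/mol in free energy (harmonic, 1 M) above the separated molecules at ωB97M-V/def2-TZVP//B3LYP-D3(BJ)/def2-SVP in the gas phase. The other treatment gives a barrier of 36.7 kcal/mol in free energy (low modes after Grimme, 1 M) above the separated molecules at ωB97M-V/def2-TZVP//B3LYP-D3(BJ)/def2-SVP in the gas phase.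

From where is the barrier counted? So far the zero has been the separated molecules. The two partners also form a complex at the reactant end of the path, and this minimum is a starting point of its own. Counted from it, the saddle point carries a barrier of 15.1 kcal/mol in electronic energy above the complex of the two partners at ωB97M-V/def2-TZVP//B3LYP-D3(BJ)/def2-SVP in the gas phase. The free energy from that minimum appears as a barrier of 18.0 kcal/mol in free energy (low modes after Grimme, 1 atm) above the complex of the two partners at ωB97M-V/def2-TZVP//B3LYP-D3(BJ)/def2-SVP in the gas phase.

How far apart do the two zeros lie? Counted from the complex of the two partners the barrier in electronic energy at B3LYP-D3(BJ)/def2-SVP in the gas phase is 7.9 kcal/mol lower than counted from the separated molecules. Keep basis-set superposition in mind: with a double-zeta basis, partners that sit close use each other's basis functions, so the complex and the saddle point both come out a few kcal/mol too low relative to the separated molecules.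

Where does the step lead? The step has a reaction energy of -36.8 kcal/mol in electronic energy between the minima at the two ends of the path at ωB97M-V/def2-TZVP//B3LYP-D3(BJ)/def2-SVP in the gas phase. The path also shows a reaction energy of -30.4 kcal/mol in electronic energy between the minima at the two ends of the path at B3LYP-D3(BJ)/def2-SVP in the gas phase.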